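Which bonds have to be made and broken in `C=CC[N+:5](=[CH2:3])[O-:2].COC[C:9]#[CH:4]>>C=CC[N:5]1[CH2:3][C:9](COC)=[CH:4][O:2]1`: are C3-C9 and O2-C4 the only ones?

The step drawn here, read from left to right, is a 1,3-dipolar cycloaddition of a nitrone to an alkyne.

Let us go through the bonds by their labels. C3-C9 forms between the methylene end of the nitrone and the inner carbon of the alkyne. O2-C4 forms between the oxygen of the nitrone and the terminal carbon of the alkyne. Those are the two new bonds, and no bond breaks as the structures are drawn. Two of the existing bonds do change in the drawing. C3-N5 drops to a single bond. C9-C4, a triple bond in the alkyne, drops to a double bond. N5-O2 is drawn as a single bond on both sides of the arrow.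

Now look at what sits on these atoms. In the nitrone, N5 carries the formal positive charge and O2 the formal negative charge. N5 has three neighbours: O2, C3 and the allyl group, which is attached through its methylene carbon. C3 bears two hydrogens and nothing else. The carbon-carbon double bond of the allyl group lies outside the reacting atoms and is drawn unchanged in the product. The alkyne is a terminal one: C4 bears one hydrogen, and C9 bears a methoxymethyl group. Neither alkyne carbon carries a formal charge.

The product has a new five-membered ring, running N5, C3, C9, C4, O2 and back to N5, and both formal charges are gone. Its one ring double bond joins C9, with the methoxymethyl group, to C4, with its hydrogen, and N5 keeps the allyl group.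

Both barriers count from the separated molecules, at B3LYP-D3(BJ)/def2-SVP in the gas phase, with geometries and harmonic frequencies of that level; in this class two molecules meet at the saddle point.

Vibrations keep half a quantum each even at absolute zero: the zero-point energy; its change on the way to the saddle point goes into the barrier.

The barrier goes from 5.4 kcal/mol in electronic energy to 6.8 kcal/mol with zero-point energy: by +1.4 kcal/mol.

203 reactions of the class are counted: their median correction is +1.1 kcal/mol, and four of five run from +0.8 kcal/mol to +1.4 kcal/mol.

What to try on a further reaction of the class: add 1.1 kcal/mol, allow a margin of 0.3 kcal/mol; at least four cases in five stayed inside that.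

Here: 5.4 kcal/mol plus 1.1 kcal/mol makes 6.5 kcal/mol, against 6.8 kcal/mol computed: 0.3 kcal/mol apart, inside the margin.

How often such an estimate holds was counted on some computed cases of the class; for further cases it may hold less often.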